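Look at the two molecules as they are drawn. The first partner is `N[CH2:9][OH:3]`. Its carbon C9 carries an amino group, the hydrogen H9 and the oxygen O3, and O3 carries the hydrogen H3. The second partner is `C/[CH:8]=[CH:1]\N`. Its double bond joins C8, which bears a methyl group, to C1, which bears an amino group.

What has to happen to reach `N[CH:9]=[O:3]` and `C[CH2:8][CH2:1]N`? Two hydrogens change owners. C9-H9 breaks and H9-C1 forms. O3-H3 breaks and H3-C8 forms. C9-O3 rises to a double bond, and C1-C8 drops to a single bond. Count the reacting atoms round, C9, H9, C1, C8, H3 and O3, and you have a ring of six atoms at the transition state.

What would you expect from the structures alone? A forecaster who saw no number reasoned that the two hydrogens differ in character. It thought that H9 would leave like a hydride, since the amino group and the hydroxyl group on C9 should push electron density toward it. It thought that H3 would be the acidic one and should go to C8, a carbon it expected to be enriched by the lone pair of the neighbouring nitrogen. The forecaster concluded that the proton on oxygen would move before the hydride, and that no separate intermediate should appear. The forecaster argued that stretching two strong bonds at once should cost energy, and that the pairing of these two partners should ease that cost. It also expected the two breaking bonds to be stretched to a middling degree at the saddle point.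

Now you walk the path. Two conventions come with you: unless something else is named, an energy here is an electronic energy at B3LYP-D3(BJ)/def2-SVP in the gas phase, and a barrier is counted from the complex of the two partners. Also, the bond orders are of Wiberg's kind, in the IAO basis and the charges are IAO charges.

Where should you look at the top of the path? Look at all four bonds to the two travelling hydrogens: at 42% of the stretch of the path in which the bonds change the electronic energy at B3LYP-D3(BJ)/def2-SVP in the gas phase is 34.9 kcal/mol above the complex of the two partners, with H9-C1 at 1.58 Å (bond order 0.28), H3-C8 at 1.24 Å (0.59), C9-H9 at 1.22 Å (0.66), O3-H3 at 1.38 Å (0.31). For the climb itself the calculation gives a barrier of 34.9 kcal/mol in electronic energy above the complex of the two partners at B3LYP-D3(BJ)/def2-SVP in the gas phase. Beside it the calculation gives a barrier of 42.3 kcal/mol in electronic energy above the complex of the two partners at ωB97M-V/def2-TZVP//B3LYP-D3(BJ)/def2-SVP in the gas phase. On the height, the blind forecast of 29.0 kcal/mol for the barrier in electronic energy above the complex of the two partners at B3LYP-D3(BJ)/def2-SVP in the gas phase came out 5.9 kcal/mol too low. On the place of the saddle point, the blind forecast that the transition state would be central holds: judged by how far the bond changes have come, the transition state is central.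

Which of the hydrogens has gone further there? The calculation finds that at the transition state, C9-H9 is less advanced than O3-H3, and that at the transition state, H9-C1 is less advanced than H3-C8.

Next, turn to the product side and look at the same four bonds again, asking where H9 and H3 now sit: at 74% of the stretch of the path in which the bonds change the electronic energy at B3LYP-D3(BJ)/def2-SVP in the gas phase is 13.9 kcal/mol above the complex of the two partners, with H9-C1 at 1.12 Å (bond order 0.82), H3-C8 at 1.08 Å (0.86), C9-H9 at 1.68 Å (0.12), O3-H3 at 1.69 Å (0.07).

Does anything interrupt the journey between these points? On that question, the blind forecast that the path would run in one stage holds: along the path the bonds change in one stage. On the sequence along the whole path, the forecast that O3-H3 would change before C9-H9 along the path has the numbers leaning in its favour: they put O3-H3 ahead, though not by enough on every measure for a firm call.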